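Step for today: `Cl[C:6](=[CH2:2])/[CH:5]=[CH:1]/COC/[CH:7]=[CH:4]/Cl>>Cl[C:6]1=[CH:5][C@H:1]2COC[C@H:7]2[C@H:4](Cl)[CH2:2]1`.

To the forecaster the first thing on seeing these structures was a diene and an alkene held on one chain. The step drawn here, read from left to right, is an intramolecular Diels-Alder reaction.

Reading the drawing before anything else: C2, C6, C5 and C1 make up the diene chain, with a chlorine on C6. C7 and C4 are the alkene, with a chlorine on C4. A link of three atoms, carbon, oxygen, carbon, joins C1 to C7. Two bonds form, C2-C4 and C1-C7. C6-C5 rises to a double bond, while C2-C6, C5-C1 and C4-C7 each drop to a single bond. The product as drawn has a six-membered carbon ring fused to a five-membered ring that holds the oxygen.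

The forecaster judged that neither partner was strongly activated. The chlorine on the alkene should act only as a weak acceptor, and the chlorine on the diene should do little electronically. The barrier should then look like that of a plain diene meeting a plain alkene. The forecaster reasoned that the tether would lower it somewhat by holding the partners close. It reasoned that bringing the diene into its reactive form would raise it again, and that closing the oxygen-containing ring would add a further cost.

The two forming bonds were expected to differ. C1-C7 should be the shorter one, since the short linker would hold it close. C2-C4 should stay longer, since the chlorine on C4 would slow bonding there. A concerted step that was thermoneutral to mildly exothermic should have a central transition state.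

Now the calculation, energy first. Throughout, energies are given in electronic energy at ωB97M-V/def2-TZVP//B3LYP-D3(BJ)/def2-SVP in the gas phase and a barrier is counted from the minimum at the reactant end of the path, unless something else is named. The climb comes out as a barrier of 26.0 kcal/mol in electronic energy above the minimum at the reactant end of the path at ωB97M-V/def2-TZVP//B3LYP-D3(BJ)/def2-SVP in the gas phase. The blind forecast of 25.0 kcal/mol for the barrier in electronic energy above the minimum at the reactant end of the path at ωB97M-V/def2-TZVP//B3LYP-D3(BJ)/def2-SVP in the gas phase lies 1.0 kcal/mol under the calculated value and counts as a hit.

Over the whole step the calculation arrives at a reaction energy that comes to -45.8 kcal/mol in electronic energy between the minima at the two ends of the path at ωB97M-V/def2-TZVP//B3LYP-D3(BJ)/def2-SVP in the gas phase. At this level the step is more exothermic than the forecaster supposed.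

Next, the geometry of the two new bonds. The optimised structure has C2-C4 measuring 2.23 Å at the transition state. The forecast of 2.38 Å for C2-C4 is 0.15 Å longer than the calculated value and counts as a hit. The bond on the tether side comes in with C1-C7 measuring 2.28 Å. The forecast of 2.18 Å for C1-C7 is 0.10 Å shorter than the calculated value and counts as a hit. For scale, the path ends with C2-C4 measuring 1.52 Å at the product end of the path and C1-C7 measuring 1.55 Å.

Then the electronic side of the same structure. For these numbers, the charges are IAO charges and the bond orders are of Wiberg's kind, in the IAO basis, at B3LYP-D3(BJ)/def2-SVP. Along the old diene chain the calculation has C6-C5 with a bond order of 1.34 at the transition state, C2-C6 with a bond order of 1.48 and C5-C1 with a bond order of 1.50. The old alkene bond shows up as C4-C7 with a bond order of 1.50. The end carbon of the diene carries a charge of -0.30 e on C2 at the reactant end of the path and then a charge of -0.26 e on C2 at the transition state.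

Last question: how far along is the step at its saddle point? The new bonds stand at C2-C4 with a bond order of 0.37 and C1-C7 with a bond order of 0.32. C2-C4 has made 36% of its change in bond order, and C1-C7 has made 33% of its change in bond order. On average the two forming bonds stand at 35% of their change in bond order, with a synchronicity of 0.94 at the transition state. The blind forecast that the transition state would be central does not hold: the saddle point is early.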